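Bonds to make and bonds to break, read off `COc1ccc([C@@H]2[C@H]([OH:2])C(=O)N2c2cc(OC)cc(OC)c2)cc1.CC(C)[C:1](=O)[n+:9]1ccc(N2CCCC2)cc1.CC(=O)[O-:6]>>COc1ccc([C@@H]2[C@H]([O:2][C:1](=O)C(C)C)C(=O)N2c2cc(OC)cc(OC)c2)cc1.CC(=O)[OH:6].c1c[n:9]ccc1N1CCCC1`: O2-C1 and H2-O6 form, C1-N9 and O2-H2 break. As drawn, the step is an acyl transfer from an acyl pyridinium ion to an alcohol, with a carboxylate taking the proton.

The substrate has a four-membered ring of three carbons and one nitrogen, with a carbonyl group in the ring. That ring nitrogen carries a dimethoxyphenyl group. O2 sits on the ring carbon next to the ring carbonyl, and the neighbouring ring carbon carries a methoxyphenyl group. C1 is the carbonyl carbon of the isobutyryl group. It is bonded to N9, the ring nitrogen of the pyridinium, which bears the formal positive charge, and a pyrrolidine ring stands on the pyridinium carbon opposite N9. O6 is the acetate oxygen with the formal negative charge.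

Where is H2 in the transition state: on O2, on O6, or between them? How close is O2 to C1 there? How long is C1-N9 in that structure?

Take the proton. For H2 the calculation yields O2-H2 at 1.02 Å at the reactant end. Next to that stands O2-H2 at 1.33 Å at the saddle point, with H2-O6 of length 1.11 Å in the transition structure. On the other side of the step O6 carries the former H2, with H2-O6 measuring 0.98 Å at the path's end.

Now the acyl carbon. Around C1 the optimised structures have C1-N9 measuring 1.48 Å at the path's start, against C1-N9 at 1.53 Å at the saddle point. The new carbon-oxygen bond shows O2-C1 of length 2.09 Å at the transition state, against O2-C1 at 1.37 Å in the path's last minimum.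

For a second measure, GFN2-xTB supplied the Wiberg bond orders. How far has each bond changed at the saddle point? For the proton this gives an O2-H2 bond order of 0.26 at the transition state and an H2-O6 bond order of 0.57. Around C1 the calculation yields an O2-C1 bond order of 0.25 and a C1-N9 bond order of 0.83.

How large is the barrier, and where does the step come out? On energies, the measure is gas-phase electronic energy, from the minimum at the start of the path; in that minimum the molecules form one complex. Behind both geometries and energies stands a neural network potential, OrbMol v2. The potential was fitted to ωB97M-V with def2-TZVPD. A small network taught on like steps at the potential's target DFT level adjusted the electronic energies and left the geometries unchanged. The climb comes out as a barrier of 3.8 kcal/mol. The step comes with a -17.8 kcal/mol reaction energy, between the two end minima, the products staying together as one complex. The barrier is counted from a single conformer and arrangement of the partners, and a lower one may exist. Zero-point energy is not part of the electronic energies, while a hydrogen moves in this step. The path ends with the pyridine off the carbon, and a shallow adduct in between cannot be ruled out at the reference level.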